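`[CH:5]#[N+:1][S-:4].C/[N:3]=[CH:8]/CC(F)(F)F>>C[N:3]1[CH:5]=[N:1][S:4][C@H:8]1CC(F)(F)F`

`FC(F)(F)[C:5]#[N+:1][S-:4].C/[N:3]=[CH:8]/CC(F)(F)F>>C[N:3]1[C:5](C(F)(F)F)=[N:1][S:4][C@@H:8]1CC(F)(F)F`

One class holds both reactions shown: taken from left to right as drawn, either one is a 1,3-dipolar cycloaddition of a nitrile sulfide to an imine.

Common to both reactions is the imine on the left-hand side: N3 bears a methyl group and a double bond to C8, and C8 bears a methylene group capped by a trifluoromethyl group. Its partner on that side is in each case a nitrile sulfide, the chain C5, N1, S4, with a triple bond between C5 and N1, a formal positive charge on N1 and a formal negative charge on S4. In the hydrogen member, C5 of this nitrile sulfide carries a hydrogen atom; in the trifluoromethyl member, it carries a trifluoromethyl group. That is the one group changed, and it stands directly on an atom whose bonds change. The right-hand side of each reaction is one neutral molecule containing a five-membered ring. The ring runs N3, C5, N1, S4, C8 and back to N3. Two bonds are new there, C5-N3 and S4-C8. C5-N1 is a double bond on the right-hand side, and N3-C8 drops to a single bond. No bond breaks outright, and the formal charges on N1 and S4 are gone. On the right-hand side the varied group stands on C5, a ring atom bonded to both N1 and N3.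

A reaction energy is, for both members, the difference between the separate, relaxed molecules of the two sides, left-hand side subtracted from right-hand side; the reaction energies compared come from the single level B3LYP-D3(BJ)/def2-SVP, for the gas phase; reactants and products keep the structures optimised at B3LYP-D3(BJ)/def2-SVP, where their harmonic frequencies are computed as well; two reaction energies within 1.0 kcal/mol of each other are too close to call; otherwise the more negative one is named as the lower; the conditions behind a free energy are an ideal gas at 1 atm for each molecule, and 298.15 K; two molecules end as one in both reactions: translation and rotation are given up for vibration, a loss of entropy that the free energy counts and the electronic energy does not.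

Taken in electronic energy, the reaction energy is -44.8 kcal/mol in the hydrogen member's case and -49.5 kcal/mol in the trifluoromethyl member's: a difference of 4.7 kcal/mol, and the trifluoromethyl member lies lower.

In free energy the hydrogen member shows a reaction energy of -28.2 kcal/mol, the trifluoromethyl member one of -31.7 kcal/mol: a difference of 3.5 kcal/mol, and the trifluoromethyl member lies lower.

Run the trifluoromethyl member's reaction forwards and the hydrogen member's backwards, on paper: the energy of that exchange is the trifluoromethyl member's reaction energy less the hydrogen member's.

From electronic energy to free energy, +16.6 kcal/mol is the shift of the hydrogen member's reaction energy and +17.8 kcal/mol that of the trifluoromethyl member's: the difference goes from -4.7 kcal/mol to -3.5 kcal/mol, a change of 1.2 kcal/mol.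

For this class the count runs over 71 pairs, which draw on 58 reactions: 0.6 kcal/mol is the median size of a difference's change, 17.4 kcal/mol that of a reaction energy's shift; in eight pairs out of ten the change is 1.9 kcal/mol or less; ranking is possible in electronic energy for 54 pairs: in free energy the ranking comes out the same in 49, opposite in none, too close to call in 5; this pair was itself counted for the class.

For a pair of the class that was not counted, carry the difference in electronic energy over unchanged; eight times out of ten the difference in free energy lies within 1.9 kcal/mol of that; the ranking is kept in 49 of 54 ranked pairs; one reaction energy alone shifts by 17.4 kcal/mol in the median, at least double the 0.6 kcal/mol of a difference; what is measured is the change of the kind of energy, not the error of the harmonic treatment.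

This pair: a change of 1.2 kcal/mol in the difference, within the 1.9 kcal/mol that covers eight pairs in ten; and the trifluoromethyl member keeps the lower reaction energy from electronic energy to free energy.

How often such an estimate holds was counted on some computed cases of the class; for further cases it may hold less often.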